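`CO[C:2]1=[CH:1][C@H:4](OC(C)=O)[C:8]1=O`

The one bond that has to be broken is C8-C4, in the reaction `CO[C:2]1=[CH:1][C@H:4](OC(C)=O)[C:8]1=O>>CO[C:2](/[CH:1]=[CH:4]/OC(C)=O)=[C:8]=O`. The step drawn here, read from left to right, is an electrocyclic ring opening of a cyclobutenone to a vinylketene.

The reactant `COC1=C[C@H](OC(C)=O)C1=O` has a ring of four carbon atoms. The product `COC(=C=O)/C=C/OC(C)=O` is an open chain with a ketene at one end and an enol acetate at the other.

Walk round the ring of the reactant by its labels. C2 carries the methoxy group and is joined by the ring's double bond to C1, which carries a hydrogen. C1 is joined by a single bond to C4. C4 carries a hydrogen and the acetoxy group, attached through its oxygen, and it is the one stereocentre as drawn. C4 is joined to C8, the carbonyl carbon, and C8 is bonded to C2, which completes the ring. The carbonyl carbon C8 therefore lies between the carbon with the methoxy group and the carbon with the acetoxy group.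

Now the changes. C8-C4 breaks; this is the single bond between the carbonyl carbon and the carbon with the acetoxy group, and its loss opens the ring. No connection appears between atoms that were apart: the other three bonds on the way to the product join atoms already bonded in the reactant. C8-C2 rises to a double bond. With the oxygen staying on C8, that gives the ketene unit on C2 and C8. C1-C4 rises to a double bond. C2-C1 drops to a single bond.

The groups stay where they were. The methoxy group remains on C2, which is now the ketene carbon joined to C1 and to C8. The acetoxy group remains on C4, which is now a vinyl carbon at the other end of the chain, and the hydrogens remain on C1 and C4. The double bond C1-C4 is drawn trans, with C2 and the acetoxy oxygen on opposite sides. C4 is a stereocentre in the reactant and none in the product. The carbonyl and methyl of the acetoxy group take no part in the change as drawn.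

Counted from the minimum at the reactant end of the path, the energies are electronic, at B3LYP-D3(BJ)/def2-SVP in the gas phase; how far a bond has come is measured by the share made of its change in Wiberg bond order from end to end of the path. This step's barrier is 26.5 kcal/mol and its reaction energy +11.4 kcal/mol. The saddle point in numbers: C8-C4 2.19 Å (bond order 0.36). The 632 steps of its class, computed alike, have a median of 59% for how far the breaking bond has come at the saddle point, and eight of ten lie between 56% and 63%; here it is 63%: this step lies at the upper edge of that span, within a point of its end. Up to a reaction energy of -1.5 kcal/mol, their median, these steps make up the half with the lower reaction energies, with saddle points at a median of 58%; the other half at 60%: in this class the bonds have come less far at the saddle points of the steps with the lower reaction energies; this step is of the half with the higher reaction energies. Taken class by class, 87 classes computed alike: the classes' saddle points lie at a median of 27% in the third with the most downhill median reaction energies (-107.9 kcal/mol to -31.5 kcal/mol), 39% in the middle third, 51% in the third at the uphill end (-9.5 kcal/mol to +39.7 kcal/mol); this step's class, at -1.5 kcal/mol, belongs to the last third; for related steps textbooks know this direction, the more downhill the earlier the saddle point, as the Hammond postulate. A next step of this step's class has 4 points to allow for around the class's median: eight of ten or more of its steps keep within that; less far the lower that next step's reaction energy.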